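In `C[C@@H:3]1[CH:8]=[C:4](C(=O)C(F)(F)F)[CH2:1][N:6]=[N:9]1>>C/[CH:3]=[CH:8]\[C:4](C(=O)C(F)(F)F)=[CH2:1].[N:6]#[N:9]` the groups can be read straight off the drawing. C3 is a stereogenic ring carbon that carries a methyl group and one hydrogen, and it is bonded to N9. C1, at the other end of the nitrogen pair, is a plain methylene bonded to N6. C4, next to C1, carries a trifluoroacetyl group, whose ketone carbon is attached directly to the ring. C4 is double-bonded to C8, which carries one hydrogen and stands next to C3. The starting material is a six-membered ring of four carbons and two nitrogens, with one carbon-carbon double bond and one nitrogen-nitrogen double bond. The reaction takes this ring apart. C3-N9 breaks and C1-N6 breaks, which cuts both links between carbon and nitrogen. N6-N9 rises to a triple bond, and the two nitrogens leave as dinitrogen. C3-C8 rises to a double bond, C4-C1 rises to a double bond, and C8-C4 drops to a single bond. In the open-chain diene, C3 is now an alkene carbon, with C3-C8 drawn (Z), and C1 is a terminal methylene. A card (the numbers of one class's reactions, counted together) of this reaction's class rests on 48 reactions that we have computed ourselves; each is, as drawn, a retro-Diels-Alder loss of dinitrogen from a 3,6-dihydropyridazine to a diene; they all start from a 3,6-dihydropyridazine with groups beside nitrogen and on the double bond; of each the card counts the path that forms the new stereogenic double bond in the (Z) form. A barrier counts from the minimum at the reactant end of the path; all energies are electronic, at ωB97M-V/def2-TZVP//B3LYP-D3(BJ)/def2-SVP in the gas phase. With 14.0 kcal/mol as their median, eight of ten of the card's barriers fall between 11.0 kcal/mol and 16.7 kcal/mol. The card's test on itself: each member is left out in turn and given the median of the others; the mean absolute error is 2.1 kcal/mol, and 40% of the estimates lie within two kcal/mol. Without this reaction in the count the card's median, its estimate, is 14.0 kcal/mol. This reaction's own calculation finds a barrier of 14.8 kcal/mol. Against the card's middle eight tenths this barrier lies inside the span. The estimate came out 0.8 kcal/mol too low, a miss smaller than the card's mean error of 2.1 kcal/mol. The two breaking bonds go by length on the card: the shorter of each reaction with the shorter ones, the longer with the longer; at the saddle point, the shorter breaking bond (C1-N6 here): between 1.71 Å and 1.84 Å in eight of ten of the card's reactions, 1.80 Å by the card's estimate, 1.72 Å in the calculation; the longer breaking bond (C3-N9 here): between 1.85 Å and 1.97 Å in eight of ten of the card's reactions, 1.88 Å by the card's estimate, 1.97 Å in the calculation.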